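`C[c:1]1c(=O)o[cH:3][cH:6][cH:4]1.FC(F)(F)[C:9]#[CH:8]`

One change: the group on C9 of the alkyne. In one member it is trifluoromethyl, in the other 2-thienyl, and nothing else differs. The trifluoromethyl reaction as drawn is `C[c:1]1c(=O)o[cH:3][cH:6][cH:4]1.FC(F)(F)[C:9]#[CH:8]>>C[C@@:1]12C(=O)O[C@@H:3]([CH:6]=[CH:4]1)[CH:8]=[C:9]2C(F)(F)F`. The 2-thienyl member brings `[CH:8]#[C:9]c1cccs1` as its alkyne. The ring partner `C[c:1]1[cH:4][cH:6][cH:3]oc1=O` is the same in both, a six-membered ring with one oxygen in it. C1 carries the methyl group and C3 is bonded to the ring oxygen. Two bonds form, C1-C9 and C3-C8, and in the drawn product C4-C6 rises to a double bond, C1-C4 and C3-C6 drop to single bonds, and C8-C9 drops from a triple to a double bond. The varied group sits directly on an atom that gains a bond; C8, at the other alkyne end, carries a hydrogen in both members.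

Open questions. What does the swap do to the barrier? How long is each new bond at the saddle point, and does the bond at the varied carbon respond differently from the one at C8? How evenly do the two bonds develop? Where does the step end?

Barrier now. Ground rule for these notes: unless something else is named, an energy here is an electronic energy at ωB97M-V/def2-TZVP on geometries from B3LYP-D3(BJ)/def2-SVP in the gas phase, and a barrier is counted from the separated molecules. In the calculation, from the trifluoromethyl member to the 2-thienyl member the barrier in electronic energy above the separated molecules at ωB97M-V/def2-TZVP//B3LYP-D3(BJ)/def2-SVP in the gas phase goes up by 1.2 kcal/mol, from 20.9 kcal/mol to 22.1 kcal/mol.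

Now each transition state, starting at the carbon that holds the swapped group. How long is C1-C9 in the two members? C1-C9 at the transition state of the trifluoromethyl member, 2.40 Å, is shorter than that bond at the transition state of the 2-thienyl member, 2.82 Å. Then the other new bond, at C8: C3-C8 at the transition state of the 2-thienyl member, 1.93 Å, is shorter than that bond at the transition state of the trifluoromethyl member, 2.14 Å. Next I set the two bonds against each other inside each member. C1-C9 at the transition state of the trifluoromethyl member, 2.40 Å, is longer than C3-C8, 2.14 Å, and C1-C9 at the transition state of the 2-thienyl member, 2.82 Å, is longer than C3-C8, 1.93 Å.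

On to bond orders: the bond orders are of Wiberg's kind, in the IAO basis, at B3LYP-D3(BJ)/def2-SVP. Which bond is further along in the 2-thienyl member? C3-C8 is further along than C1-C9 at the transition state of the 2-thienyl member. Taking both new bonds at once, how much of the change is done in each member? The mean share of their change in bond order that the two forming bonds have made at the transition state of the trifluoromethyl member, 32%, and that at the transition state of the 2-thienyl member, 32%, are about the same. How evenly is it shared between them? The synchronicity at the transition state of the trifluoromethyl member, 0.84, is larger than that at the transition state of the 2-thienyl member, 0.45. As for the position along the path, the transition state is early in both members.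

The end of the step is the remaining question: the reaction energy in electronic energy between the separate, relaxed molecules of the two sides at ωB97M-V/def2-TZVP//B3LYP-D3(BJ)/def2-SVP in the gas phase for the 2-thienyl member, -36.4 kcal/mol, is higher than that for the trifluoromethyl member, -43.9 kcal/mol. Also worth keeping in these notes: the barrier in electronic energy above the separated molecules at B3LYP-D3(BJ)/def2-SVP in the gas phase for the trifluoromethyl member, 15.8 kcal/mol, is higher than that for the 2-thienyl member, 14.1 kcal/mol.

Does the C1-C9 distance at the transition state go along with the barrier here?

In this pair the lower barrier in electronic energy above the separated molecules at ωB97M-V/def2-TZVP//B3LYP-D3(BJ)/def2-SVP in the gas phase goes with the shorter C1-C9 distance at the transition state.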